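Student: How close can a forecast made from the drawn structures alone come to the calculated transition state of this double hydrogen transfer?

Let us begin with what the forecaster could see. It had the two reactants and the two products as drawn, the list of bonds that change, the method and the medium. It had no energy, no length and no bond order from the calculation. The whole step is `O[CH2:6][OH:1].[H]/[N:8]=[N:4]\N>>O[CH:6]=[O:1].N[NH:4][NH2:8]`, and partner A is `O[CH2:6][OH:1]`, which bears O1, H6, C6 and H1, and partner B is `[H]/[N:8]=[N:4]\N`, which bears N4 and N8. Two hydrogens move across. N4-H6 forms and C6-H6 breaks, which carries H6 from carbon to nitrogen. N8-H1 forms and H1-O1 breaks, which carries H1 from oxygen to nitrogen. The reacting atoms O1, C6, H6, N4, N8 and H1 close a ring of six atoms at the transition state.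

Now the reasoning. The forecaster pictured H1 as a proton-like hydrogen passing between two electronegative atoms. It reasoned that the oxygen-hydrogen bond would be stretched only moderately beyond its resting value at the saddle point. The forecaster thought that H6 would leave carbon rather like a hydride. It reasoned that the central nitrogen should be the poorer receiver, so the new bond to H6 was expected to be still long. For the barrier, the forecaster argued that two bonds would have to break at once in a cramped ring. It also expected only a weak driving force, and it guessed the height of the barrier on those two grounds. The forecaster concluded that the transition state would lie midway between the two sides.

Then the calculation. At the saddle point it gives lengths of 1.47 Å for N4-H6 and 1.11 Å for N8-H1 and 1.26 Å for C6-H6 and 1.46 Å for H1-O1 at the transition state. To set these beside the starting bonds, the calculation gives C6-H6 at 1.11 Å at the reactant end of the path and H1-O1 at 0.98 Å. For the electronic side of the story a convention is needed: by bond order is meant the Wiberg bond order in the IAO basis, by charge the IAO charge, at B3LYP-D3(BJ)/def2-SVP. With that, the calculation finds that H1-O1 has made 70% of its change in bond order at the transition state, and that N4-H6 has made 40% of its change in bond order. Over the whole ring, on average the four forming and breaking bonds stand at 55% of their change in bond order. As for the course of the path, along the path the bonds change in one stage.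

Next the energies, and again a convention: energies are given in electronic energy at ωB97M-V/def2-TZVP//B3LYP-D3(BJ)/def2-SVP in the gas phase, unless something else is named, and a barrier is counted from the separated molecules. The calculation gives a barrier of 39.2 kcal/mol in electronic energy above the separated molecules at ωB97M-V/def2-TZVP//B3LYP-D3(BJ)/def2-SVP in the gas phase. For the step from one side to the other it gives a reaction energy of -12.1 kcal/mol in electronic energy between the separate, relaxed molecules of the two sides at ωB97M-V/def2-TZVP//B3LYP-D3(BJ)/def2-SVP in the gas phase.

Now the verdicts, guess by guess. On the place of the saddle point: the blind forecast that the transition state would be central holds: the saddle point is central. On the bond that brings H6 to nitrogen: the blind forecast of 1.38 Å for N4-H6 at the transition state came out 0.09 Å too short, which counts as a hit. On the bond that releases H1 from oxygen: the forecast of 1.18 Å for H1-O1 came out 0.28 Å too short. On the height of the climb: the blind forecast of 33.0 kcal/mol for the barrier in electronic energy above the separated molecules at ωB97M-V/def2-TZVP//B3LYP-D3(BJ)/def2-SVP in the gas phase came out 6.2 kcal/mol too low.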